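`O=[N+]([O-])[C@@H]1[C@@H](C2CC2)[C@H:4]2[N:3]=[N:8][C@@H:1]1[CH:9]=[N:7]2`

Next to the reacting carbons C1 and C4 of the drawn adduct stand a nitro-bearing carbon and a cyclopropyl-bearing carbon: `O=[N+]([O-])[C@@H]1[C@@H](C2CC2)[C@H:4]2[N:3]=[N:8][C@@H:1]1[CH:9]=[N:7]2>>O=[N+]([O-])[C@@H]1[C@@H](C2CC2)[CH:4]=[N:7][CH:9]=[CH:1]1.[N:8]#[N:3]`. The step drawn here, read from left to right, is a retro-Diels-Alder loss of dinitrogen from the bridged adduct of an azine and an alkene or allene. The reactant is a bicycle whose bridgehead carbons C1 and C4, each bearing one hydrogen, are linked by three two-atom bridges. One bridge is the nitrogen pair N8 and N3, joined by a double bond, with N8 on C1 and N3 on C4. Another is the pair C9 and N7, also joined by a double bond, with C9 on C1 and N7 on C4. A further bridge is a saturated pair of carbons: the one on C1 carries the nitro group and the one on C4 carries the cyclopropyl group. Two bonds break, C1-N8 and N3-C4, and N8-N3 rises to a triple bond in the departing dinitrogen, `N#N`. The other product, `O=[N+]([O-])[C@H]1[CH:1]=[CH:9][N:7]=[CH:4][C@@H]1C1CC1`, is a six-membered ring with one nitrogen, in which C1-C9 and C4-N7 are new double bonds and N7-C9 drops to a single bond. C1 and C4 now each bear one hydrogen and two ring neighbours. B3LYP-D3(BJ)/def2-SVP, gas phase, for energies, geometries and harmonic frequencies alike; in this class one molecule passes through the saddle point, and both barriers count from the reactant at its lowest located minimum. The energy that vibrations keep at absolute zero, the zero-point energy, differs between starting point and saddle point: that difference is added to the electronic barrier. The electronic barrier of this step, 6.8 kcal/mol, becomes 4.9 kcal/mol with zero-point energy: the correction amounts to -1.9 kcal/mol. Four in five of 562 counted steps of the class show a correction from -2.0 kcal/mol to -1.7 kcal/mol, median -1.9 kcal/mol; this step's correction lies inside that range. Once 1.9 kcal/mol was taken off, the electronic barrier came within the margin, 0.2 kcal/mol, of the barrier with zero-point energy in at least four of five counted steps; estimate a further step likewise. Checked on this step itself: 4.9 kcal/mol from the rule, 4.9 kcal/mol from the calculation, a distance of 0.0 kcal/mol, inside the margin.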